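`C[C@@H]([CH:7]=[O:3])[C:9](=O)[NH2:6]`

Let us put the bond changes on the board. C7-N6 forms. O3-C9 forms. C9-N6 breaks. The double bond C7-O3 drops to a single bond.

Now the structures. We start from `C[C@@H]([CH:7]=[O:3])[C:9](=O)[NH2:6]`. A methyl-bearing carbon sits in the middle and carries two carbonyl groups: the aldehyde, made of C7 and O3, and the primary amide, in which C9 holds the amino nitrogen N6. We finish at `C[C@H]1[C@H:7]([NH2:6])[O:3][C:9]1=O`. Here O3 bridges C7 and C9, so a ring of four atoms has closed: C7, O3, C9 and the methyl-bearing carbon. The amino group now hangs on C7, and C9 keeps its own carbonyl oxygen. In effect the amino group moves from one carbonyl carbon to the other, while the aldehyde oxygen takes its old place on C9.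

At the saddle point the reacting atoms C7, N6, C9 and O3 themselves make a ring of four atoms.

What do we want to know? How high is the barrier? Where on the path does the transition state lie? And do the three bonds change together, or one after the other?

Two conventions, so that we all mean the same thing. For the energies, the level is B3LYP-D3(BJ)/def2-SVP in the gas phase and the energies are given in electronic energy, unless something else is named; a barrier is counted from the minimum at the reactant end of the path. For the bonds, by bond order is meant the Wiberg bond order in the IAO basis.

We walk from the reactant end and stop where we can look at N6 between its two carbons, and at O3 across from C9. In the calculation, 24% into the stretch of the path in which the bonds change, the electronic energy at B3LYP-D3(BJ)/def2-SVP in the gas phase stands at 46.7 kcal/mol above the minimum at the reactant end of the path; C7-N6 is 1.94 Å long (bond order 0.31), O3-C9 is 2.45 Å long (0.03), C9-N6 is 1.52 Å long (0.88).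

Next we ask where the top is. The computed path says that the transition state comes at 47% of the stretch of the path in which the bonds change. By a second measure, judged by how far the bond changes have come, the transition state is central.

How high is that top? For the saddle point we get a barrier of 67.7 kcal/mol in electronic energy above the minimum at the reactant end of the path at B3LYP-D3(BJ)/def2-SVP in the gas phase. Single points on the same geometries yield a barrier of 65.0 kcal/mol in electronic energy above the minimum at the reactant end of the path at ωB97M-V/def2-TZVP//B3LYP-D3(BJ)/def2-SVP in the gas phase.

Now we go past the top, to the product side. What there is to look at is again N6 and its two carbons, and then the ring closure between O3 and C9. At this stop, 74% into the stretch of the path in which the bonds change, the electronic energy at B3LYP-D3(BJ)/def2-SVP in the gas phase stands at 41.1 kcal/mol above the minimum at the reactant end of the path; C7-N6 is 1.46 Å long (bond order 1.00), O3-C9 is 1.51 Å long (0.85), C9-N6 is 2.33 Å long (0.05).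

That leaves the question of sequence. How does the oxygen's new bond stand against the nitrogen's new bond? The calculation finds that along the path O3-C9 lags behind C7-N6. And set against the departure of N6 from C9, along the path O3-C9 lags behind C9-N6.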